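Question: how high is the barrier of the step below, and what does its transition state look like?

A forecaster answering blind could see the structures, the bonds that change, the level, the medium and the question itself; it could see no number of the calculation. The step is `CO[C:5]([O:6][C@H:8](c1ccc([N+](=O)[O-])cc1)[CH:9]=[CH2:1])=[CH2:3]>>CO[C:5](=[O:6])[CH2:3][CH2:1]/[CH:9]=[CH:8]/c1ccc([N+](=O)[O-])cc1`. The step drawn here, read from left to right, is a Claisen-type [3,3]-sigmatropic rearrangement of an allyl vinyl or allyl aryl ether, sulfide or amine.

The labelled reactant can be read atom by atom. C5 carries a methoxy group, the oxygen O6 and a double bond to the methylene end C3. O6 is joined to C8, and C8 carries a hydrogen, a para-nitrophenyl group and the vinyl unit made of C9 and C1. In the product, C5 belongs to an ester group, and the two methylene carbons C3 and C1 link it to C9. C8 and C9 are joined by a trans double bond, and C8 still carries the para-nitrophenyl group. The methoxy group and the nitro group stand unchanged on both sides of the arrow. C3-C1 forms and O6-C8 breaks. C5-O6 rises to a double bond and C8-C9 rises to a double bond. C3-C5 drops to a single bond and C9-C1 drops to a single bond. The reacting atoms C3, C5, O6, C8, C9 and C1 form a ring of six atoms, and the shape of that ring at the transition state is a boat.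

The forecaster reasoned that the boat would cost some energy against a chair. It reasoned that the methoxy group on C5 would ease the breaking of O6-C8 and lower the barrier. The forecaster thought that the para-nitrophenyl group on C8 would stabilise the new C8-C9 double bond by conjugation. The forecaster assumed that this group would favour a transition state with O6-C8 already long and C3-C1 still distant. The forecaster argued that the pull of the conjugated trans double bond in the product would keep the transition state from sliding late. The forecaster concluded that bond cleavage would run ahead of bond formation. The forecaster inferred one figure for the barrier and one for each of the two lengths at the transition state. With one bond partly gone and the other only beginning, the transition state should count as central.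

How high does the step climb? For the energies, unless something else is named, barriers are counted from the reactant at its lowest located minimum and given in electronic energy, in the gas phase, at ωB97M-V/def2-TZVP//B3LYP-D3(BJ)/def2-SVP. Between its two ends the step has a -38.7 kcal/mol reaction energy between the reactant and the product, each at its lowest located minimum, in electronic energy at ωB97M-V/def2-TZVP//B3LYP-D3(BJ)/def2-SVP in the gas phase. Two continuum media come into the question here. The barrier, counted from the reactant at its lowest located minimum, moves by 0.4 kcal/mol on the way from the gas phase into the SMD (solvation model based on density) continuum model of toluene, at B3LYP-D3(BJ)/def2-SVP, in electronic energy: the two values count as about the same. The barrier, counted from the reactant at its lowest located minimum, moves by 0.7 kcal/mol on the way from the gas phase into the SMD (solvation model based on density) continuum model of acetonitrile, at B3LYP-D3(BJ)/def2-SVP, in electronic energy: the two values count as about the same. For the climb itself, on the geometries optimised at B3LYP-D3(BJ)/def2-SVP, the saddle point's and those of the minima on both sides, the barrier in electronic energy above the reactant at its lowest located minimum in the gas phase comes to 18.4 kcal/mol at B3LYP-D3(BJ)/def2-SVP, 17.1 kcal/mol at B3LYP-D3(BJ)/6-31G(d), 25.3 kcal/mol at M06-2X/6-311+G(d,p), 25.7 kcal/mol at M06-2X/def2-TZVP and 24.9 kcal/mol at ωB97M-V/def2-TZVP. The blind forecast of 27.0 kcal/mol for the barrier in electronic energy above the reactant at its lowest located minimum at ωB97M-V/def2-TZVP//B3LYP-D3(BJ)/def2-SVP in the gas phase was 2.1 kcal/mol too high.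

What does the saddle point look like, bond by bond? It has a single imaginary frequency of 380i cm-1, and the path has a single stage. The bond that breaks starts at O6-C8 measuring 1.45 Å at the reactant end of the path and comes to O6-C8 measuring 1.87 Å at the transition state. The forecast of 1.95 Å for O6-C8 was 0.08 Å too long, which counts as a hit. The bond that forms ends at C3-C1 measuring 1.54 Å at the product end of the path, and the saddle point has C3-C1 measuring 2.77 Å at the transition state. The forecast of 2.35 Å for C3-C1 was 0.42 Å too short.

The electronic structure of the saddle point comes next. Here bond orders are Wiberg bond orders in the IAO basis and charges are IAO charges, at B3LYP-D3(BJ)/def2-SVP. The calculation has a C3-C1 bond order of 0.15 at the transition state and an O6-C8 bond order of 0.47. Around the ring stand a C5-O6 bond order of 1.27 and a C8-C9 bond order of 1.23. Beside them come a C3-C5 bond order of 1.55 and a C9-C1 bond order of 1.72. Among the charges, the optimised structures have O6 with a charge of -0.35 e at the reactant end of the path and O6 with a charge of -0.45 e at the transition state. The methylene end shows C3 with a charge of -0.46 e at the reactant end of the path and C3 with a charge of -0.37 e at the transition state.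

How far has each bond come? C3-C1 has made 15% of its change in bond order, and O6-C8 has made 48% of its change in bond order. On average the two forming and breaking bonds stand at 31% of their change in bond order. The saddle point has a synchronicity of 0.48 at the transition state. As for the motion across the saddle, C3-C1 makes up 21% of the stretching of the two forming and breaking bonds in the imaginary mode, and O6-C8 makes up 79% of the stretching of the two forming and breaking bonds in the imaginary mode.

That leaves the position of the saddle point along the path. The blind forecast that the transition state would be central does not hold: the transition state is early.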